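`FC(F)(F)[C:3]#[N+:7][O-:6].c1coc([C:1]2=[CH:9]CCC2)n1`

Five atoms, C3, N7, O6, C1 and C9, form the ring in which the bonds change, and the reaction as drawn is `FC(F)(F)[C:3]#[N+:7][O-:6].c1coc([C:1]2=[CH:9]CCC2)n1>>FC(F)(F)[C:3]1=[N:7][O:6][C@:1]2(c3ncco3)CCC[C@H:9]12`. As drawn, from left to right, this step is a 1,3-dipolar cycloaddition of a nitrile oxide to an alkene. In the nitrile oxide, C3 carries the trifluoromethyl group, and N7 stands between C3 and O6. In the alkene, C1 carries the oxazole ring and C9 carries a hydrogen. Two bonds form, C3-C9 and O6-C1, while C9-C1 drops to a single bond and C3-N7 drops from a triple to a double bond. In the product, C1 is bonded to O6 and C9 is bonded to C3.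

How high is the barrier of this step, and which number is meant when it is quoted? How far does that number move with the kind of energy, and how far with the level of theory? A barrier needs a stated reference, and for the first value here the level is ωB97M-V/def2-TZVP//B3LYP-D3(BJ)/def2-SVP in the gas phase, energies are told in electronic energy and a barrier is measured from the separated molecules, save where something else is named. The calculation assigns the step a 9.4 kcal/mol barrier at ωB97M-V/def2-TZVP//B3LYP-D3(BJ)/def2-SVP in the gas phase, in electronic energy, above the separated molecules.

The bare electronic energy opens a series of kinds of energy, taken here one at a time. Beside each barrier stands a shift, quoted at the level of the optimised geometries. Zero-point energy is the next term. With it the computed step has a 9.9 kcal/mol barrier at ωB97M-V/def2-TZVP//B3LYP-D3(BJ)/def2-SVP in the gas phase, in electronic energy with zero-point energy, above the separated molecules. At B3LYP-D3(BJ)/def2-SVP in the gas phase, electronic energy with zero-point energy in place of electronic energy moves the barrier, counted from the separated molecules, by 0.5 kcal/mol: the two values count as about the same.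

The enthalpy of activation is the heat that must be taken up at constant pressure to bring the starting molecules to the saddle point. For this quantity the step has a 9.6 kcal/mol barrier at ωB97M-V/def2-TZVP//B3LYP-D3(BJ)/def2-SVP in the gas phase, in enthalpy, above the separated molecules. At B3LYP-D3(BJ)/def2-SVP in the gas phase, enthalpy in place of electronic energy moves the barrier, counted from the separated molecules, by 0.2 kcal/mol: the two values count as about the same.

The harmonic treatment at the first standard state gives a 23.8 kcal/mol barrier at ωB97M-V/def2-TZVP//B3LYP-D3(BJ)/def2-SVP in the gas phase, in free energy (harmonic, 1 atm), above the separated molecules. At B3LYP-D3(BJ)/def2-SVP in the gas phase, free energy (harmonic, 1 atm) in place of electronic energy raises the barrier, counted from the separated molecules, by 14.4 kcal/mol. Moving to the second standard state, the same treatment gives a 21.9 kcal/mol barrier at ωB97M-V/def2-TZVP//B3LYP-D3(BJ)/def2-SVP in the gas phase, in free energy (harmonic, 1 M), above the separated molecules. At B3LYP-D3(BJ)/def2-SVP in the gas phase, free energy (harmonic, 1 M) in place of electronic energy raises the barrier, counted from the separated molecules, by 12.5 kcal/mol. The treatment of the low modes after Grimme, at the first standard state, gives a 24.2 kcal/mol barrier at ωB97M-V/def2-TZVP//B3LYP-D3(BJ)/def2-SVP in the gas phase, in free energy (low modes after Grimme, 1 atm), above the separated molecules. At B3LYP-D3(BJ)/def2-SVP in the gas phase, free energy (low modes after Grimme, 1 atm) in place of electronic energy raises the barrier, counted from the separated molecules, by 14.8 kcal/mol. At the second standard state, this treatment gives a 22.3 kcal/mol barrier at ωB97M-V/def2-TZVP//B3LYP-D3(BJ)/def2-SVP in the gas phase, in free energy (low modes after Grimme, 1 M), above the separated molecules. At B3LYP-D3(BJ)/def2-SVP in the gas phase, free energy (low modes after Grimme, 1 M) in place of electronic energy raises the barrier, counted from the separated molecules, by 12.9 kcal/mol.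

With the kind of energy held fixed, the level of theory is the next thing to vary. The structures stay the same, and only the electronic energy at them is evaluated anew. One set of structures, the saddle point and the minima on both sides as optimised at B3LYP-D3(BJ)/def2-SVP, gives a barrier in electronic energy above the separated molecules in the gas phase of 3.0 kcal/mol at B3LYP-D3(BJ)/def2-SVP, 10.3 kcal/mol at B3LYP/6-31G(d), 6.9 kcal/mol at B3LYP-D3(BJ)/def2-TZVP and 9.4 kcal/mol at ωB97M-V/def2-TZVP. Two shifts against the level of the geometries belong beside these values. In electronic energy in the gas phase, the change from B3LYP-D3(BJ)/def2-SVP to B3LYP/6-31G(d)//B3LYP-D3(BJ)/def2-SVP raises the barrier, counted from the separated molecules, by 7.3 kcal/mol. Likewise, in electronic energy in the gas phase, the change from B3LYP-D3(BJ)/def2-SVP to B3LYP-D3(BJ)/def2-TZVP//B3LYP-D3(BJ)/def2-SVP raises the barrier, counted from the separated molecules, by 3.9 kcal/mol.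

Where does the step lead? At the end of the path stands `FC(F)(F)C1=NO[C@]2(c3ncco3)CCC[C@H]12`. The step has a -40.6 kcal/mol reaction energy at B3LYP-D3(BJ)/def2-SVP in the gas phase, in electronic energy, between the minima at the two ends of the path. The same step has a -51.6 kcal/mol reaction energy at ωB97M-V/def2-TZVP//B3LYP-D3(BJ)/def2-SVP in the gas phase, in electronic energy, between the minima at the two ends of the path.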